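`C/[N+:10]([CH2-:9])=[CH:6]/[C:8](C)=O.FC(F)(F)[C:1]#[CH:3]>>C[N:10]1[CH2:9][CH:3]=[C:1](C(F)(F)F)[C@@H:6]1[C:8](C)=O`

`C/[N+:10]([CH2-:9])=[CH:6]/[C:8](C)=[O:5].Br[C:1]#[CH:3]>>C[N:10]1[CH2:9][CH:3]=[C:1](Br)[C@H:6]1[C:8](C)=[O:5]`

The pair shown is made of two reactions of a single class: each time, from left to right as drawn, a 1,3-dipolar cycloaddition of an azomethine ylide to an alkyne.

Both members have the same azomethine ylide on the left-hand side: nitrogen N10 carries a methyl group, the negatively charged methylene carbon C9 and a double bond to C6, and C6 carries an acetyl group. Beside it stands a terminal alkyne, with a hydrogen on C3 and the varied group on C1. The right-hand side of each member is a single neutral molecule, a five-membered ring with one nitrogen and one carbon-carbon double bond in it. The ring runs N10, C9, C3, C1, C6 and back to N10. Two bonds stand there that the left-hand side lacks: C6-C1 and C9-C3. C1-C3, a triple bond on the left, is a double bond on the right, and the carbon-nitrogen double bond at C6 is a single bond on the right. The charges on N10 and C9 are gone. The one thing changed is the group on C1: the trifluoromethyl member has a trifluoromethyl group there, the bromo member a bromine atom. On the left-hand side that group stands on an alkyne carbon; on the right-hand side it stands on a ring carbon of the double bond, with C6 as its other neighbour in the ring. In both members and on both sides, it stands directly on an atom whose bonds change.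

Lower means more negative or less positive, and a lower member is named only where the two differ by more than 1.0 kcal/mol; for both members the reaction energy is taken between the separate, relaxed molecules of the two sides, right-hand side less left-hand side; reactants and products keep the structures optimised at B3LYP-D3(BJ)/def2-SVP, at whichever level their energy is computed; only the level changes; the reaction energies stay electronic and in the gas phase.

At B3LYP/def2-SVP, -68.6 kcal/mol is computed as the reaction energy of the trifluoromethyl member, -66.9 kcal/mol as that of the bromo member; the trifluoromethyl member's reaction energy is the lower of the two, by 1.7 kcal/mol.

At B3LYP-D3(BJ)/def2-SVP the reaction energy of the trifluoromethyl member is -76.3 kcal/mol and that of the bromo member -75.0 kcal/mol: the trifluoromethyl member is lower in reaction energy by 1.3 kcal/mol.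

The difference, the bromo member's reaction energy less the trifluoromethyl member's, is itself a reaction energy: that of a formal exchange, the bromo member's reaction run forwards and the trifluoromethyl member's run backwards.

Putting B3LYP-D3(BJ)/def2-SVP in place of B3LYP/def2-SVP shifts the trifluoromethyl member's reaction energy by -7.7 kcal/mol and the bromo member's by -8.1 kcal/mol; that takes the difference from +1.7 kcal/mol to +1.3 kcal/mol: a change of 0.4 kcal/mol.

Within the class (876 counted pairs from 582 reactions), a pair's difference changes by a median of 0.6 kcal/mol, against 7.5 kcal/mol for a reaction energy alone, both as sizes; in eight pairs out of ten the change is 1.2 kcal/mol or less; of 784 pairs with a lower member at B3LYP/def2-SVP, that member is still the lower at B3LYP-D3(BJ)/def2-SVP in 755, the other one in none, and the call is too close in 29; this pair is one of the pairs counted for the class.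

For one more pair from the class, take the difference as it stands at B3LYP/def2-SVP and use that value at B3LYP-D3(BJ)/def2-SVP: eight pairs out of ten stay within 1.2 kcal/mol; the lower member stays the lower in 755 of 784 pairs that can be ranked; for a single reaction energy the median shift is 7.5 kcal/mol: at least twice a difference's 0.6 kcal/mol; agreement between the two settings is counted; the accuracy of either level is a separate matter.

The rule, applied to this pair, misses by 0.4 kcal/mol, within the 1.2 kcal/mol allowed; and the trifluoromethyl member keeps the lower reaction energy from B3LYP/def2-SVP to B3LYP-D3(BJ)/def2-SVP.

How often such an estimate holds was counted on some computed cases of the class; for further cases it may hold less often.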